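The question is how high the barrier of the step below is, and how long the two forming bonds are at its transition state. The forecaster could see the structures, the bonds that change, the level and the medium; it could see no number from the calculation. The step as drawn is `C1C[NH+:10](CC1)[C@](OC)(c1c(c(F)c(F)c2c1c(n[nH]2)O)F)[O-:1].[O:6]=[c:4]1[nH:9]cccc1>>c1(c2c([C@@]([N:10]3CCCC3)([OH:1])OC)c(F)c(F)c(F)c2[nH]n1)O.[c:4]1([OH:6])cccc[n:9]1`. The change drawn is a proton relay through 2-pyridone which converts a zwitterionic tetrahedral adduct into the neutral form.

In the substrate, one central carbon carries a methoxy group, O1, N10 and a fused ring system with three fluorine atoms. O1 bears a negative formal charge. N10 bears a positive one, lies in a five-membered ring and carries H10. The pyridone is a six-membered ring in which N9 carries H9 and C4 carries O6. In the products, O1 bears the former H9, O6 bears the former H10, and the formal charges are gone. Two bonds form, O1-H9 and H10-O6; two break, N10-H10 and N9-H9.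

The forecaster reasoned that the separated charges on atoms bonded to the same carbon would make the substrate very unstable. It expected the removal of both charges to be strongly downhill. The forecaster judged that the change of the pyridone into its tautomer should cost little by comparison. The forecaster inferred that a strongly downhill step between tightly bound partners should have a low barrier. It reasoned that zero-point loss of the two stretching modes should reduce that barrier further in free energy.

For the geometry, the forecaster argued that the naked alkoxide should be the strongest base present. It expected H9 to be largely on O1 at the transition state. The forecaster thought that developing anionic character at N9 and O6 would then pull H10 from N10. It expected H10 to stay mainly on N10 in the transition structure, and it expected a long H10-O6 contact.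

Both energies and geometries were taken from OrbMol v2, a neural network potential. The zero is the path's first minimum, with gas-phase free energy (1 atm, 298 K, low modes after Grimme), unless said otherwise; at the reactant end the molecules form one complex. How high does the barrier lie? The calculation yields a barrier of 4.4 kcal/mol. The blind forecast of 3.0 kcal/mol for the barrier turned out 1.4 kcal/mol too low. The path began from one starting conformer.

Now the geometry of the four bonds to H10 and H9. Bond orders are Wiberg values, computed with GFN2-xTB. For the two bonds that break, the reactants have an N10-H10 separation of 1.05 Å at the reactant end of the path and an N9-H9 distance of 1.04 Å at the path's reactant end. The computed saddle point shows N10-H10 measuring 1.17 Å in the transition state and an N9-H9 distance of 1.45 Å at the transition state. The same two bonds carry a bond order of 0.57 for N10-H10 and a bond order of 0.26 for N9-H9. The ring carbon-oxygen bond, drawn double in the pyridone, carries a bond order of 1.32 for O6-C4.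

Next comes the bond on O1, with O1-H9 at 1.00 Å in the path's last minimum. Its saddle-point values are a bond order of 0.60 for O1-H9 at the saddle point and an O1-H9 distance of 1.09 Å at the saddle point. The forecast of 1.10 Å for O1-H9 proved 0.01 Å too long.

The bond on O6 remains, with H10-O6 at 1.00 Å at the product end. Its saddle-point values are a bond order of 0.31 for H10-O6 in the transition structure and an H10-O6 distance of 1.35 Å at the saddle point. The guess of 1.45 Å for H10-O6 came out 0.10 Å too long. The potential was trained to match ωB97M-V with def2-TZVPD. To agree with DFT on like steps, the energy of the saddle point was lowered by three tenths of a kcal/mol.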